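`c1ccc2c(-c3sc4n[n:1][c:8](-[c:4]5[c:2]([Cl:9])ccc[cH:3]5)[n:7]4[n:5]3)nccc2c1`

The part that moves is the chlorophenyl ring on C8 of the fused triazole, turning about the bond C4-C8. The isoquinoline group hangs from the far end of the fused rings and stays still. The molecule is drawn here: `c1ccc2c(-c3sc4n[n:1][c:8](-[c:4]5[c:2]([Cl:9])ccc[cH:3]5)[n:7]4[n:5]3)nccc2c1`

The step is the passage of two joined aromatic rings through a common plane. Of the four atoms beside the axis, C2 bears a chlorine, C3 bears a hydrogen, N7 belongs to a fused ring and N1 is bare. In the flat form C2 lines up with N1, and C3 with N7. The neural network potential OrbMol v2 provided coordinates and energies.

The forecaster began from the five-membered ring at C8, whose outer bonds splay wide, and judged the ortho contacts milder than in a biphenyl. On one side it saw the bridgehead N7 with N5 beyond, and reasoned that in the flat form H3 would sit near N5 and gain a weak attractive contact. On the other side it saw the chlorine pressed against the nitrogen lone pair of N1, a contact both steric and electrostatically repulsive, which only a slight in-plane bend of the bond C4-C8 could relieve. Conjugation between the rings favoured flatness only moderately and could not overcome that contact, so it took the minimum to be clearly twisted, a compromise between lost conjugation and relief of the chlorine. It put the cost of crossing the plane at the repulsion between chlorine and nitrogen, minus the regained conjugation and the hydrogen contact, and in-plane splaying softened this further to a modest barrier. The distant isoquinoline it treated as a spectator.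

The calculation followed the ring from the starting minimum through the plane to the end point. The twist about C4-C8 reads 0° at the saddle point, against about 50° before the turn and about 50° after the turn. The forecast of 50° for the twist at the start met the computed value. The torsion angle C2-C4-C8-N7 is 180° in the transition structure. The potential stands in for ωB97M-V/def2-TZVPD. At the transition state, where C2 meets N1, Cl9···N1 is down to 2.94 Å. Where C3 passes N7, H3···N5 closes to 2.23 Å at the saddle point. The angle C4-C8-N1 is 129° before the turn, 128° in the transition state and 129° after the turn. C4-C8 keeps the value 1.47 Å from start to end. The scale is gas-phase electronic energy, from the starting minimum, except where stated. The turn meets a 2.5 kcal/mol barrier in electronic energy. The barrier is that of a single starting conformer. For the barrier in electronic energy the forecast was 3.5 kcal/mol, 1.0 kcal/mol too high. The calculation adds a barrier of 3.1 kcal/mol in free energy at 298 K, low modes treated after Grimme. End minus start comes to 0.0 kcal/mol in electronic energy, and the two count as level. In free energy at 298 K the end lies at 0.0 kcal/mol against the start. Only this passage was computed, not the one that brings C2 past N7.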